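`CS[c:4]1o[cH:6][cH:1][cH:3]1.COC(=O)C[CH:5]=[O:8]`

The bonds to make are C6-C5 and C4-O8, and the step as drawn is `CS[c:4]1o[cH:6][cH:1][cH:3]1.COC(=O)C[CH:5]=[O:8]>>COC(=O)C[C@@H:5]1[C@@H:6]2O[C@@:4](SC)([CH:3]=[CH:1]2)[O:8]1`. C4 and C6 are the two carbons beside the oxygen of the five-membered ring, and C4 carries the methylthio group. C5 and O8 are the carbon and oxygen of the aldehyde, and C5 holds a methylene that leads to the ester group. Two bonds form. C5-O8 drops to a single bond. C6-C1 and C3-C4 each drop to a single bond, and C1-C3 rises to a double bond. The product is `COC(=O)C[C@H:5]1[O:8][C@:4]2(SC)[CH:3]=[CH:1][C@H:6]1O2`, a bridged compound in which C4 now holds two oxygens, the sulfur and C3. Reading round it, C5, C6, C1, C3, C4 and O8 make a six-membered ring.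

As drawn, from left to right, this step is a hetero-Diels-Alder reaction of a diene with a heterodienophile.

The saddle point on the way has its reacting atoms in a ring of six atoms, and its shape is exo. It and the minima on both sides were optimised at B3LYP-D3(BJ)/def2-SVP, and each other level below is a single point on those structures. Anyone planning around this step has two questions. How high does the saddle point stand over the separate molecules? Does the whole step give energy back or cost some, and how far do both answers differ from level to level?

What follows is electronic energy at B3LYP-D3(BJ)/def2-SVP in the gas phase, with each barrier counted from the separated molecules, wherever nothing else is named. The calculation gives a barrier of 16.5 kcal/mol at B3LYP-D3(BJ)/def2-SVP in the gas phase, in electronic energy, above the separated molecules. For the whole step, from the two starting molecules to the bridged product, there is a reaction energy of 0.8 kcal/mol at B3LYP-D3(BJ)/def2-SVP in the gas phase, in electronic energy, between the separate, relaxed molecules of the two sides.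

Swapping the basis set and keeping the rest of the name, on the same structures the calculation arrives at a barrier of 15.8 kcal/mol at B3LYP-D3(BJ)/6-31G(d)//B3LYP-D3(BJ)/def2-SVP in the gas phase, in electronic energy, above the separated molecules. The whole step carries a reaction energy of -0.4 kcal/mol at B3LYP-D3(BJ)/6-31G(d)//B3LYP-D3(BJ)/def2-SVP in the gas phase, in electronic energy, between the separate, relaxed molecules of the two sides. Set against B3LYP-D3(BJ)/def2-SVP, B3LYP-D3(BJ)/6-31G(d)//B3LYP-D3(BJ)/def2-SVP moves the barrier, counted from the separated molecules, by 0.7 kcal/mol: the two values count as about the same; both barriers are in electronic energy in the gas phase.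

A single point with another functional and another basis set yields a barrier of 17.0 kcal/mol at PBE0-D3(BJ)/def2-TZVP//B3LYP-D3(BJ)/def2-SVP in the gas phase, in electronic energy, above the separated molecules. For the whole step it yields a reaction energy of -0.7 kcal/mol at PBE0-D3(BJ)/def2-TZVP//B3LYP-D3(BJ)/def2-SVP in the gas phase, in electronic energy, between the separate, relaxed molecules of the two sides. Set against B3LYP-D3(BJ)/def2-SVP, PBE0-D3(BJ)/def2-TZVP//B3LYP-D3(BJ)/def2-SVP moves the barrier, counted from the separated molecules, by 0.5 kcal/mol: the two values count as about the same; both barriers are in electronic energy in the gas phase.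

Next on my list, the saddle point stands at a barrier of 19.9 kcal/mol at M06-2X/6-311+G(d,p)//B3LYP-D3(BJ)/def2-SVP in the gas phase, in electronic energy, above the separated molecules. The two ends of the step are separated by a reaction energy of -2.0 kcal/mol at M06-2X/6-311+G(d,p)//B3LYP-D3(BJ)/def2-SVP in the gas phase, in electronic energy, between the separate, relaxed molecules of the two sides. Set against B3LYP-D3(BJ)/def2-SVP, M06-2X/6-311+G(d,p)//B3LYP-D3(BJ)/def2-SVP raises the barrier, counted from the separated molecules, by 3.4 kcal/mol; both barriers are in electronic energy in the gas phase.

Last on my list, a single point on the saddle point yields a barrier of 19.8 kcal/mol at ωB97M-V/def2-TZVP//B3LYP-D3(BJ)/def2-SVP in the gas phase, in electronic energy, above the separated molecules. The two ends of the step are separated by a reaction energy of -2.0 kcal/mol at ωB97M-V/def2-TZVP//B3LYP-D3(BJ)/def2-SVP in the gas phase, in electronic energy, between the separate, relaxed molecules of the two sides. Set against B3LYP-D3(BJ)/def2-SVP, ωB97M-V/def2-TZVP//B3LYP-D3(BJ)/def2-SVP raises the barrier, counted from the separated molecules, by 3.3 kcal/mol; both barriers are in electronic energy in the gas phase.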